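Bonds to settle in `CCC(=O)[C:9]1=[CH:3][CH:4]=[CH:7][C@H:8]1[SiH3:6]>>CCC(=O)[C@:9]1([SiH3:6])[CH:3]=[CH:4][CH:7]=[CH:8]1`: Si6-C9 forms and Si6-C8 breaks. The step drawn here, read from left to right, is a [1,5]-sigmatropic shift of a silyl group around a cyclopentadiene ring. I read the ring. It has five carbons: C9, C3, C4, C7 and C8. C8 and C9 are neighbours in it, so the silyl group moves by one ring position. On the left, C8 carries the silyl group and one hydrogen, and C9 carries the carbonyl side chain. On the right, C9 carries both groups and C8 keeps its hydrogen. The double bonds have to shift as well. C8-C7 rises to a double bond. C3-C4 rises to a double bond. C9-C3 drops to a single bond. C4-C7 drops to a single bond. I am done with the drawing.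

Now the geometries. The saddle point and the minima on both sides were optimised at B3LYP-D3(BJ)/def2-SVP. Every other level here is a single point on those geometries. Two questions are open. How high is the barrier at each level? How far does each level stand from the geometry's own? What follows is electronic energy at B3LYP-D3(BJ)/def2-SVP in the gas phase wherever nothing else is named, with each barrier counted from the reactant at its lowest located minimum.

I start at the geometry's own level. The calculation has a barrier in electronic energy above the reactant at its lowest located minimum at B3LYP-D3(BJ)/def2-SVP in the gas phase that comes to 16.8 kcal/mol. For the two ends of the step I note a reaction energy in electronic energy between the separate, relaxed molecules of the two sides at B3LYP-D3(BJ)/def2-SVP in the gas phase that comes to 6.5 kcal/mol.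

I change one thing at a time. Now I take away the dispersion term and keep the basis set. That single point brings a barrier in electronic energy above the reactant at its lowest located minimum at B3LYP/def2-SVP//B3LYP-D3(BJ)/def2-SVP in the gas phase that comes to 18.0 kcal/mol. Its two ends give a reaction energy in electronic energy between the separate, relaxed molecules of the two sides at B3LYP/def2-SVP//B3LYP-D3(BJ)/def2-SVP in the gas phase that comes to 7.6 kcal/mol. At B3LYP-D3(BJ)/def2-SVP, in electronic energy, the D3(BJ) dispersion term lowers the barrier, counted from the reactant at its lowest located minimum, by 1.2 kcal/mol.

Next I restore the dispersion term and change the basis set. Here I write down a barrier in electronic energy above the reactant at its lowest located minimum at B3LYP-D3(BJ)/def2-TZVP//B3LYP-D3(BJ)/def2-SVP in the gas phase that comes to 16.1 kcal/mol. The ends stand at a reaction energy in electronic energy between the separate, relaxed molecules of the two sides at B3LYP-D3(BJ)/def2-TZVP//B3LYP-D3(BJ)/def2-SVP in the gas phase that comes to 6.1 kcal/mol. Set against B3LYP-D3(BJ)/def2-SVP, B3LYP-D3(BJ)/def2-TZVP//B3LYP-D3(BJ)/def2-SVP moves the barrier, counted from the reactant at its lowest located minimum, by 0.7 kcal/mol, which counts as about the same, both in electronic energy in the gas phase.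

I move on to the second functional, one basis set and then the other. The first of these single points has a barrier in electronic energy above the reactant at its lowest located minimum at M06-2X/6-31G(d)//B3LYP-D3(BJ)/def2-SVP in the gas phase that comes to 14.0 kcal/mol. With it I note a reaction energy in electronic energy between the separate, relaxed molecules of the two sides at M06-2X/6-31G(d)//B3LYP-D3(BJ)/def2-SVP in the gas phase that comes to 5.0 kcal/mol. Set against B3LYP-D3(BJ)/def2-SVP, M06-2X/6-31G(d)//B3LYP-D3(BJ)/def2-SVP lowers the barrier, counted from the reactant at its lowest located minimum, by 2.7 kcal/mol, both in electronic energy in the gas phase.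

One level remains. It brings a barrier in electronic energy above the reactant at its lowest located minimum at M06-2X/def2-TZVP//B3LYP-D3(BJ)/def2-SVP in the gas phase that comes to 13.4 kcal/mol. Its two ends give a reaction energy in electronic energy between the separate, relaxed molecules of the two sides at M06-2X/def2-TZVP//B3LYP-D3(BJ)/def2-SVP in the gas phase that comes to 4.7 kcal/mol. Set against B3LYP-D3(BJ)/def2-SVP, M06-2X/def2-TZVP//B3LYP-D3(BJ)/def2-SVP lowers the barrier, counted from the reactant at its lowest located minimum, by 3.4 kcal/mol, both in electronic energy in the gas phase.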